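`Cl[C:8]#[N+:7][N-:2]c1ccccc1.COCC[C:4]#[CH:3]`

Five atoms make up the ring in which the bonds change: C8, N7 and N2 come from one reactant, C3 and C4 from the other. The step as drawn is `Cl[C:8]#[N+:7][N-:2]c1ccccc1.COCC[C:4]#[CH:3]>>COCC[c:4]1[n:2](-c2ccccc2)[n:7][c:8](Cl)[cH:3]1`.

As drawn, from left to right, this step is a 1,3-dipolar cycloaddition of a nitrile imine to an alkyne.

One reactant, `Cl[C:8]#[N+:7][N-:2]c1ccccc1`, has C8, N7 and N2 bonded in sequence, with a chlorine on C8 and a phenyl ring on N2. C8 and N7 are joined by a triple bond as drawn; N7 carries a formal positive charge and N2 a formal negative charge. The other reactant, `COCC[C:4]#[CH:3]`, is a terminal alkyne: C3 carries the hydrogen, C4 carries the methoxyethyl chain, and a triple bond joins the two. In the drawn product, `COCC[c:4]1[n:2](-c2ccccc2)[n:7][c:8](Cl)[cH:3]1`, the same five atoms stand in one ring, with N2 and N7 adjacent. There N2 bears the phenyl ring and is bonded to C4, which keeps the methoxyethyl chain, while C8 keeps the chlorine and is bonded to C3, which keeps its hydrogen. Two bonds form, C8-C3 and N2-C4, and these two close the ring. The drawing shows the two ends; the path between them is the matter of the calculation.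

Unless something else is named, an energy here is an electronic energy at B3LYP-D3(BJ)/def2-SVP in the gas phase and a barrier is counted from the complex of the two partners. By bond order is meant the Wiberg bond order in the IAO basis.

Along the path, the atoms to look at are the pairs C8 and C3, and N2 and C4. 2% into the stretch of the path in which the bonds change, the electronic energy at B3LYP-D3(BJ)/def2-SVP in the gas phase stands at 5.0 kcal/mol above the complex of the two partners; C8-C3 is 2.53 Å long (bond order 0.09), N2-C4 is 2.80 Å long (0.06).

Where on this stretch does the transition state lie? The transition state is reached at 15% of the stretch of the path in which the bonds change. Early or late is judged here by the bond orders: on average the two forming bonds have come 13% of their way at the transition state (early under 40%, late over 60%), which makes it early; the place on the way, in per cent of the stretch, is a second measure.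

How high does the energy stand at the transition state? The calculation gives a barrier that comes to 6.1 kcal/mol above the complex of the two partners, in electronic energy at B3LYP-D3(BJ)/def2-SVP in the gas phase. Beside it stands a barrier that comes to 9.1 kcal/mol above the complex of the two partners, in electronic energy at ωB97M-V/def2-TZVP//B3LYP-D3(BJ)/def2-SVP in the gas phase.

Do C8-C3 and N2-C4 change together, or one after the other? Along the path C8-C3 changes before N2-C4. C8-C3 is half changed at 39% of the stretch of the path in which the bonds change, and N2-C4 is half changed at 61% of that stretch. The path runs in one stage.

The next place to look is again at C8-C3 and N2-C4. 75% into the stretch of the path in which the bonds change, the electronic energy at B3LYP-D3(BJ)/def2-SVP in the gas phase stands at 52.2 kcal/mol below the complex of the two partners; C8-C3 is 1.50 Å long (bond order 1.11), N2-C4 is 1.90 Å long (0.81).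

From the point at 75% of that stretch the energy has 53.7 kcal/mol yet to fall to the minimum at the product end of the path. For the step as a whole, the calculation arrives at a reaction energy of -105.9 kcal/mol between the minima at the two ends of the path, in electronic energy at B3LYP-D3(BJ)/def2-SVP in the gas phase.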